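Notes to self on the alkyne pair.

Start with the nitrone as drawn, `CC(=O)/[CH:2]=[N+:5](/C)[O-:8]`: an acetyl group sits on C2, a methyl group sits on N5, N5 carries the formal positive charge and O8 the formal negative one. The alkyne partner of the propyl member is `CCCC[C:4]#[CH:7]`, with the chain on C4 and a hydrogen on C7. The partner of the (methoxycarbonyl)methyl member is `COC(=O)CC[C:4]#[CH:7]`, and the nitrone stays the same. Both chains leave C4 through two methylene groups. After those, one chain goes on through a third methylene group to a methyl group, and the other reaches the ester group. So the change sits further off, on neither a reacting atom nor a neighbour of one.

The reaction as drawn for the propyl member is `CC(=O)/[CH:2]=[N+:5](/C)[O-:8].CCCC[C:4]#[CH:7]>>CCCC[C:4]1=[CH:7][O:8][N:5](C)[C@@H:2]1C(C)=O`. C2-C4 and O8-C7 form, which closes a five-membered ring. C2-N5 drops to a single bond, and the triple bond C4-C7 ends up double in the ring.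

The forecaster reasoned that two saturated carbons would keep the ester from conjugating with the forming bond. It reasoned that the ester could act only through a weak inductive pull or through space. It expected that pull to nudge the barrier up, while a weak contact of the folded chain with the nitrone should pull it down again. The forecaster concluded that the two effects would partly cancel and that the two barriers would come out about the same.

Unless something else is named, barriers are counted from the separated molecules and given in electronic energy, in the gas phase, at ωB97M-V/def2-TZVP//B3LYP-D3(BJ)/def2-SVP. The blind forecast that the two barriers would come out about the same does not hold: the barrier in electronic energy above the separated molecules at ωB97M-V/def2-TZVP//B3LYP-D3(BJ)/def2-SVP in the gas phase for the (methoxycarbonyl)methyl member, 10.2 kcal/mol, is lower than that for the propyl member, 12.3 kcal/mol. On the size of the gap, the blind forecast of 0.3 kcal/mol for the gap between the two barriers in electronic energy above the separated molecules at ωB97M-V/def2-TZVP//B3LYP-D3(BJ)/def2-SVP in the gas phase came out 1.8 kcal/mol too small. The barrier in electronic energy above the separated molecules at ωB97M-V/def2-TZVP//B3LYP-D3(BJ)/def2-SVP in the gas phase of the propyl member lies 2.1 kcal/mol above that of the (methoxycarbonyl)methyl member.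

Now the transition states. The charges are IAO charges and the bond orders are of Wiberg's kind, in the IAO basis, at B3LYP-D3(BJ)/def2-SVP. The chain hangs on C4. The bond to ask about is C2-C4, with O8-C7 beside it. How far has each come? O8-C7 and C2-C4 are about equally far along at the transition state of the propyl member, and at the transition state of the (methoxycarbonyl)methyl member, O8-C7 and C2-C4 are about equally far along. As for the position on the path, the transition state is early in both members. Across the pair, the two members are about the same in the C2-C4 distance, the O8-C7 distance, the charge on C2, the charge on O8 and the charge on C7, all at the transition state. C4 stands outside that list, with a charge of -0.07 e on C4 at the transition state of the propyl member and a charge of -0.09 e on C4 at the transition state of the (methoxycarbonyl)methyl member.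

The step ends at the ring products, `CCCCC1=CON(C)[C@@H]1C(C)=O` for propyl and `COC(=O)CCC1=CON(C)[C@@H]1C(C)=O` for (methoxycarbonyl)methyl. For these two, the reaction energy in electronic energy between the separate, relaxed molecules of the two sides at ωB97M-V/def2-TZVP//B3LYP-D3(BJ)/def2-SVP in the gas phase for the (methoxycarbonyl)methyl member, -51.0 kcal/mol, is lower than that for the propyl member, -49.3 kcal/mol. Finally, the barrier in electronic energy above the separated molecules at B3LYP-D3(BJ)/def2-SVP in the gas phase for the (methoxycarbonyl)methyl member, 4.8 kcal/mol, is lower than that for the propyl member, 7.2 kcal/mol.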